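Take the step as drawn, `c1coc(/[CH:9]=[CH:6]/[CH:7]=[CH2:4])c1.FC(F)[CH:1]=[O:5]>>FC(F)[C@H:1]1[C@H:9](c2ccco2)[CH:6]=[CH:7][CH2:4][O:5]1`, and look at what sits on the reacting atoms. C9, at one end of the four-carbon chain, carries the furan ring, and C4, at the other end, is a methylene end. C1 is the aldehyde carbon of the second molecule and carries the difluoromethyl group, and O5 is the oxygen on that carbon. Which bonds must change? Two bonds form, C9-C1 and C4-O5, and the product has a ring of six atoms that contains O5. C9-C6 drops to a single bond, C7-C4 drops to a single bond, C1-O5 drops to a single bond, and C6-C7 rises to a double bond. The step drawn here, read from left to right, is a hetero-Diels-Alder reaction of a diene with a heterodienophile.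

You have the saddle point of this step and the minima on both sides as optimised at B3LYP-D3(BJ)/def2-SVP in the gas phase, and every other level you meet today is a single point on those geometries. At that saddle point the reacting atoms form a ring of six atoms, and its shape is exo. What is open? How high is the barrier, and how far does the number differ from level to level? What follows is electronic energy at B3LYP-D3(BJ)/def2-SVP in the gas phase, with each barrier counted from the separated molecules, wherever nothing else is named.

What does the dispersion term do to this barrier? At B3LYP-D3(BJ)/def2-SVP, in electronic energy, the D3(BJ) dispersion term lowers the barrier, counted from the separated molecules, by 8.8 kcal/mol. And what does a change of basis set do? With B3LYP-D3(BJ)/def2-SVP as the reference, B3LYP-D3(BJ)/def2-TZVP//B3LYP-D3(BJ)/def2-SVP gives a barrier, counted from the separated molecules, that is 6.2 kcal/mol higher, in electronic energy in the gas phase. What does a change of functional alone do? With B3LYP-D3(BJ)/def2-SVP as the reference, PBE0-D3(BJ)/def2-SVP//B3LYP-D3(BJ)/def2-SVP gives a barrier, counted from the separated molecules, that is 1.6 kcal/mol lower, in electronic energy in the gas phase. And with the basis set changed as well? With B3LYP-D3(BJ)/def2-SVP as the reference, PBE0-D3(BJ)/def2-TZVP//B3LYP-D3(BJ)/def2-SVP gives a barrier, counted from the separated molecules, that is 3.4 kcal/mol higher, in electronic energy in the gas phase. One more functional remains, on the first basis set. With B3LYP-D3(BJ)/def2-SVP as the reference, ωB97X-D/def2-SVP//B3LYP-D3(BJ)/def2-SVP gives a barrier, counted from the separated molecules, that is 3.7 kcal/mol higher, in electronic energy in the gas phase.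

Now you can take the barriers themselves, in that same order of levels. One set of structures, the saddle point and the minima on both sides as optimised at B3LYP-D3(BJ)/def2-SVP, gives a barrier in electronic energy above the separated molecules in the gas phase of 16.0 kcal/mol at B3LYP-D3(BJ)/def2-SVP, 24.8 kcal/mol at B3LYP/def2-SVP, 22.2 kcal/mol at B3LYP-D3(BJ)/def2-TZVP, 14.4 kcal/mol at PBE0-D3(BJ)/def2-SVP, 19.4 kcal/mol at PBE0-D3(BJ)/def2-TZVP and 19.7 kcal/mol at ωB97X-D/def2-SVP.

At the other end of the path stands the product, `FC(F)[C@@H]1OCC=C[C@H]1c1ccco1`. What energy lies between the two sides of the step? Start with a reaction energy of -25.4 kcal/mol at B3LYP-D3(BJ)/def2-SVP in the gas phase, in electronic energy, between the separate, relaxed molecules of the two sides, and set beside it a reaction energy of -17.7 kcal/mol at B3LYP/def2-SVP//B3LYP-D3(BJ)/def2-SVP in the gas phase, in electronic energy, between the separate, relaxed molecules of the two sides. Next comes a reaction energy of -16.7 kcal/mol at B3LYP-D3(BJ)/def2-TZVP//B3LYP-D3(BJ)/def2-SVP in the gas phase, in electronic energy, between the separate, relaxed molecules of the two sides. Then you have a reaction energy of -34.2 kcal/mol at PBE0-D3(BJ)/def2-SVP//B3LYP-D3(BJ)/def2-SVP in the gas phase, in electronic energy, between the separate, relaxed molecules of the two sides, and after it a reaction energy of -27.2 kcal/mol at PBE0-D3(BJ)/def2-TZVP//B3LYP-D3(BJ)/def2-SVP in the gas phase, in electronic energy, between the separate, relaxed molecules of the two sides. The remaining entry is a reaction energy of -32.9 kcal/mol at ωB97X-D/def2-SVP//B3LYP-D3(BJ)/def2-SVP in the gas phase, in electronic energy, between the separate, relaxed molecules of the two sides.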